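Two bonds to make in `Cl[C:7]([CH:4]=[CH2:5])=[CH2:3].C/[N:6]=[CH:1]/C1OCCO1>>C[N:6]1[CH2:5][CH:4]=[C:7](Cl)[CH2:3][C@H:1]1C1OCCO1`: C3-C1 forms and C5-N6 forms. Nothing drawn here breaks outright; the rest is bookkeeping of double bonds. C1-N6 drops to a single bond, C3-C7 drops to a single bond, C4-C5 drops to a single bond, and C7-C4 rises to a double bond. Reading the two partners off the drawing: in `[CH2:5]=[CH:4][C:7](=[CH2:3])Cl` the chlorine stands on C7, and C3 and C5 are the two methylene ends; in `C/[N:6]=[CH:1]/C1OCCO1` N6 carries a methyl group and C1 carries a five-membered ring with two oxygens. Those two groups and the chlorine stay where they are in `C[N:6]1[CH2:5][CH:4]=[C:7](Cl)[CH2:3][C@H:1]1C1OCCO1`, whose new six-membered ring runs through N6, C5, C4, C7, C3 and C1. As drawn, from left to right, this step is a hetero-Diels-Alder reaction of a diene with a heterodienophile.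

The saddle point and the minima on both sides were optimised at B3LYP-D3(BJ)/def2-SVP, and every other level below is a single point on those structures. At the saddle point the reacting atoms form a ring of six atoms, and the shape is exo. Open questions: how high is the saddle point, what does the whole step release, and how far do those two numbers differ from one level to the next?

The level is B3LYP-D3(BJ)/def2-SVP in the gas phase, the energies are given in electronic energy and a barrier is counted from the separated molecules, unless something else is named. Counting up to the saddle point, the calculation finds a barrier of 12.0 kcal/mol in electronic energy above the separated molecules at B3LYP-D3(BJ)/def2-SVP in the gas phase. The step as a whole comes with a -38.2 kcal/mol reaction energy in electronic energy between the separate, relaxed molecules of the two sides at B3LYP-D3(BJ)/def2-SVP in the gas phase. That pair is the reference for everything below.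

On to the first single point. What is the climb here? The saddle point comes out with a barrier of 14.1 kcal/mol in electronic energy above the separated molecules at M06-2X/6-31G(d)//B3LYP-D3(BJ)/def2-SVP in the gas phase. Across the step this single point has a -43.6 kcal/mol reaction energy in electronic energy between the separate, relaxed molecules of the two sides at M06-2X/6-31G(d)//B3LYP-D3(BJ)/def2-SVP in the gas phase. With B3LYP-D3(BJ)/def2-SVP as the reference, M06-2X/6-31G(d)//B3LYP-D3(BJ)/def2-SVP gives a barrier, counted from the separated molecules, that is 2.1 kcal/mol higher, in electronic energy in the gas phase.

Next single point, same two questions. This single point assigns the saddle point a barrier of 19.3 kcal/mol in electronic energy above the separated molecules at M06-2X/def2-TZVP//B3LYP-D3(BJ)/def2-SVP in the gas phase. For the step as a whole it has a -36.2 kcal/mol reaction energy in electronic energy between the separate, relaxed molecules of the two sides at M06-2X/def2-TZVP//B3LYP-D3(BJ)/def2-SVP in the gas phase. With B3LYP-D3(BJ)/def2-SVP as the reference, M06-2X/def2-TZVP//B3LYP-D3(BJ)/def2-SVP gives a barrier, counted from the separated molecules, that is 7.3 kcal/mol higher, in electronic energy in the gas phase.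

One single point remains. What does the saddle point come to with this one? Its single point carries a barrier of 10.4 kcal/mol in electronic energy above the separated molecules at PBE0-D3(BJ)/def2-SVP//B3LYP-D3(BJ)/def2-SVP in the gas phase. Across the step it has a -48.1 kcal/mol reaction energy in electronic energy between the separate, relaxed molecules of the two sides at PBE0-D3(BJ)/def2-SVP//B3LYP-D3(BJ)/def2-SVP in the gas phase. With B3LYP-D3(BJ)/def2-SVP as the reference, PBE0-D3(BJ)/def2-SVP//B3LYP-D3(BJ)/def2-SVP gives a barrier, counted from the separated molecules, that is 1.6 kcal/mol lower, in electronic energy in the gas phase.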